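Reading the groups off the drawing: `CC(=O)[N-:5]/[N+:8](C)=[N:7]/C.C/[CH:3]=[CH:9]/OC(F)(F)F>>CC(=O)[N:5]1[N:8](C)[N:7](C)[C@@H:9](OC(F)(F)F)[C@@H:3]1C`. N5 carries an acetyl group, N8 and N7 a methyl group each, C3 a methyl group and one hydrogen, and C9 one hydrogen and a trifluoromethoxy group attached through its oxygen. As drawn, from left to right, this step is a 1,3-dipolar cycloaddition of an azimine to an alkene.

The azimine `C/[N:7]=[N+:8](\C)[N-:5]C(C)=O` is an open chain of three nitrogens with N8 in the middle. Its formal charges are minus on N5 and plus on N8. N8 and N7 share a double bond as drawn, and a single bond joins N5 to N8. The alkene `C/[CH:3]=[CH:9]/OC(F)(F)F` is drawn trans, with the methyl group on C3 and the oxygen on C9 on opposite sides of the double bond between C3 and C9. Neither reactant contains a ring.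

The product `CC(=O)[N:5]1[C@@H:3](C)[C@H:9](OC(F)(F)F)[N:7](C)[N:8]1C` is a single molecule built on a saturated ring of five atoms: three nitrogens in an unbroken row, then two carbons. Two new bonds join the partners. N7-C9 forms between the methyl-bearing end of the nitrogen chain and the oxygen-bearing alkene carbon. N5-C3 forms between the acetyl-bearing end of the chain and the methyl-bearing alkene carbon. N7-N8 drops to a single bond, and C9-C3 drops to a single bond. The product has no formal charge on any atom, and each of its three ring nitrogens has three single bonds to non-hydrogen atoms. C3 and C9 are stereocentres in the product, each with four different groups, and the drawing gives both a defined configuration.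

The energies are electronic, in the gas phase; reaction energies are differences between the separate, relaxed molecules of the two sides; both levels are run on one set of geometries, from B3LYP-D3(BJ)/def2-SVP. At B3LYP/def2-SVP this step's reaction energy is -35.7 kcal/mol; at B3LYP-D3(BJ)/def2-SVP it is -46.3 kcal/mol, a shift of -10.6 kcal/mol. Within the class, over 232 counted steps, the median shift is -9.4 kcal/mol and eight of ten fall between -10.9 kcal/mol and -7.8 kcal/mol; among those counted, this step lies inside that span. With a further step of this class in hand, the estimate of the reaction energy at B3LYP-D3(BJ)/def2-SVP is the value at B3LYP/def2-SVP less 9.4 kcal/mol, allowing 1.6 kcal/mol, as far as that span reaches from the median; the margin is on the shift between the two levels alone, not on how accurate either level is. For this step the rule yields -35.7 kcal/mol less 9.4 kcal/mol, that is -45.1 kcal/mol, where B3LYP-D3(BJ)/def2-SVP gives -46.3 kcal/mol; the two values lie 1.2 kcal/mol apart, inside the margin.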